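`CO[C@H:7]1[CH:5]=[C:4](C2CC2)[C:8]1=O`

C8-C7 breaks, C8-C4 rises to a double bond, C5-C7 rises to a double bond, and C4-C5 drops to a single bond. Those four changes are all that the drawing demands, and a sceptic starts by writing them down for one member, the cyclopropyl one: `CO[C@H:7]1[CH:5]=[C:4](C2CC2)[C:8]1=O>>CO/[CH:7]=[CH:5]/[C:4](C1CC1)=[C:8]=O`. The reactant `CO[C@H]1C=C(C2CC2)C1=O` is a four-membered ring of carbon atoms holding one carbonyl group, and the product `CO/C=C/C(=C=O)C1CC1` is an open chain.

What stays the same from member to member? C7 carries a methoxy group and a hydrogen in all eight, C5 carries a hydrogen, and C8 carries the carbonyl oxygen. What differs? The group on C4. Where does that group stand relative to the reacting atoms? C4 is bonded to C8 and to C5, and C8 is one end of C8-C7; C4 itself lies two bonds from C7.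

Sorted by the atom that joins the group to C4, the members make three sets. A carbon atom joins the group in the cyclopropyl member, in the dimethylcarbamoyl member `CO[C@H:7]1[CH:5]=[C:4](C(=O)N(C)C)[C:8]1=O`, in the 2-pyridyl member `CO[C@@H:7]1[CH:5]=[C:4](c2ccccn2)[C:8]1=O` and in the oxazol-2-yl member `CO[C@H:7]1[CH:5]=[C:4](c2ncco2)[C:8]1=O`. In the dimethylcarbamoyl member that atom is a carbonyl carbon, and in the 2-pyridyl and oxazol-2-yl members it is a ring carbon bonded to a ring nitrogen. A halogen stands on C4 in the bromo member `CO[C@H:7]1[CH:5]=[C:4](Br)[C:8]1=O` and the chloro member `CO[C@H:7]1[CH:5]=[C:4](Cl)[C:8]1=O`. An oxygen atom joins the group in the ethoxy member `CCO[C:4]1=[CH:5][C@H:7](OC)[C:8]1=O` and the methoxy member `CO[C:4]1=[CH:5][C@@H:7](OC)[C:8]1=O`, whose reactants carry an oxygen on each of C4 and C7.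

None of that drawing says what the step costs. Three things have to be known: how the opened chain lies against the ring, how high the barrier is, and what else changes from member to member along with it. Which comes first? The reaction energy, taken member by member. One convention serves for all that comes: barriers are counted from the reactant at its lowest located minimum; unless something else is named they are given in electronic energy, in the gas phase, at ωB97M-V/def2-TZVP//B3LYP-D3(BJ)/def2-SVP.

Start with the cyclopropyl group on C4, which comes with a reaction energy for the cyclopropyl member of -1.7 kcal/mol in electronic energy between the separate, relaxed molecules of the two sides at ωB97M-V/def2-TZVP//B3LYP-D3(BJ)/def2-SVP in the gas phase. Put the dimethylcarbamoyl group there and the calculation has a reaction energy for the dimethylcarbamoyl member of -5.4 kcal/mol in electronic energy between the separate, relaxed molecules of the two sides at ωB97M-V/def2-TZVP//B3LYP-D3(BJ)/def2-SVP in the gas phase. Bromo on C4 brings a reaction energy for the bromo member of -0.2 kcal/mol in electronic energy between the separate, relaxed molecules of the two sides at ωB97M-V/def2-TZVP//B3LYP-D3(BJ)/def2-SVP in the gas phase. The 2-pyridyl group brings a reaction energy for the 2-pyridyl member of -3.9 kcal/mol in electronic energy between the separate, relaxed molecules of the two sides at ωB97M-V/def2-TZVP//B3LYP-D3(BJ)/def2-SVP in the gas phase. Chloro on C4 comes with a reaction energy for the chloro member of 1.9 kcal/mol in electronic energy between the separate, relaxed molecules of the two sides at ωB97M-V/def2-TZVP//B3LYP-D3(BJ)/def2-SVP in the gas phase. Ethoxy on C4 comes with a reaction energy for the ethoxy member of 10.8 kcal/mol in electronic energy between the separate, relaxed molecules of the two sides at ωB97M-V/def2-TZVP//B3LYP-D3(BJ)/def2-SVP in the gas phase. The oxazol-2-yl group brings a reaction energy for the oxazol-2-yl member of -4.9 kcal/mol in electronic energy between the separate, relaxed molecules of the two sides at ωB97M-V/def2-TZVP//B3LYP-D3(BJ)/def2-SVP in the gas phase. Methoxy on C4 comes with a reaction energy for the methoxy member of 11.2 kcal/mol in electronic energy between the separate, relaxed molecules of the two sides at ωB97M-V/def2-TZVP//B3LYP-D3(BJ)/def2-SVP in the gas phase.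

Eight values now stand side by side. Can a line be drawn from them to the barrier? Across the series the barrier in electronic energy above the reactant at its lowest located minimum at ωB97M-V/def2-TZVP//B3LYP-D3(BJ)/def2-SVP in the gas phase goes up as the reaction energy in electronic energy between the separate, relaxed molecules of the two sides at ωB97M-V/def2-TZVP//B3LYP-D3(BJ)/def2-SVP in the gas phase goes up. A line through the 8 members gives the barrier in electronic energy above the reactant at its lowest located minimum at ωB97M-V/def2-TZVP//B3LYP-D3(BJ)/def2-SVP in the gas phase a slope of 0.4 kcal/mol per kcal/mol against the reaction energy in electronic energy between the separate, relaxed molecules of the two sides at ωB97M-V/def2-TZVP//B3LYP-D3(BJ)/def2-SVP in the gas phase, with r squared 0.94 and a scatter of 0.5 kcal/mol.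

A sceptic does not trust a line on the points that made it. Can it place a member that it was never given? A line against the reaction energy in electronic energy between the separate, relaxed molecules of the two sides at ωB97M-V/def2-TZVP//B3LYP-D3(BJ)/def2-SVP in the gas phase that was fitted without the methoxy member puts the barrier in electronic energy above the reactant at its lowest located minimum at ωB97M-V/def2-TZVP//B3LYP-D3(BJ)/def2-SVP in the gas phase of that member at 30.1 kcal/mol, which came out 0.1 kcal/mol too low.

Now the barriers themselves. The lowest barriers in electronic energy above the reactant at its lowest located minimum at ωB97M-V/def2-TZVP//B3LYP-D3(BJ)/def2-SVP in the gas phase in the series are about the same: 23.5 kcal/mol for the dimethylcarbamoyl member and 24.1 kcal/mol for the oxazol-2-yl member. The highest barriers in electronic energy above the reactant at its lowest located minimum at ωB97M-V/def2-TZVP//B3LYP-D3(BJ)/def2-SVP in the gas phase in the series are about the same: 30.3 kcal/mol for the methoxy member and 29.6 kcal/mol for the ethoxy member. What of the four members still unnamed? The barrier in electronic energy above the reactant at its lowest located minimum at ωB97M-V/def2-TZVP//B3LYP-D3(BJ)/def2-SVP in the gas phase for the chloro member, 27.2 kcal/mol, is higher than that for the 2-pyridyl member, 25.3 kcal/mol. Then comes a barrier of 26.3 kcal/mol in electronic energy above the reactant at its lowest located minimum at ωB97M-V/def2-TZVP//B3LYP-D3(BJ)/def2-SVP in the gas phase for the bromo member. Still open is a barrier of 26.6 kcal/mol in electronic energy above the reactant at its lowest located minimum at ωB97M-V/def2-TZVP//B3LYP-D3(BJ)/def2-SVP in the gas phase for the cyclopropyl member. The eight members cover a range of 6.8 kcal/mol between the lowest and the highest value of the barrier in electronic energy above the reactant at its lowest located minimum at ωB97M-V/def2-TZVP//B3LYP-D3(BJ)/def2-SVP in the gas phase in the series.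

Where on the path do these saddle points stand? The transition state of the methoxy member is late, and the transition state of the ethoxy member is late. The transition state of the dimethylcarbamoyl member is central.

Does the reaction energy go along with the barrier here?

Among the eight members, in every pair that differs in both, the lower barrier in electronic energy above the reactant at its lowest located minimum at ωB97M-V/def2-TZVP//B3LYP-D3(BJ)/def2-SVP in the gas phase goes with the lower reaction energy between the separate, relaxed molecules of the two sides; in one further pair the barrier differs though the reaction energy does not.

Now the C8-C7 distance at the transition state. The optimised structures have C8-C7 at 2.10 Å at the transition state of the cyclopropyl member, C8-C7 at 2.03 Å at the transition state of the dimethylcarbamoyl member and C8-C7 at 2.11 Å at the transition state of the bromo member. The next three show C8-C7 at 2.07 Å at the transition state of the 2-pyridyl member, C8-C7 at 2.12 Å at the transition state of the chloro member and C8-C7 at 2.19 Å at the transition state of the ethoxy member. Two remain: C8-C7 at 2.06 Å at the transition state of the oxazol-2-yl member and C8-C7 at 2.18 Å at the transition state of the methoxy member. Does the C8-C7 distance go along with the barrier here?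

Among the eight members, in every pair that differs in both, the lower barrier in electronic energy above the reactant at its lowest located minimum at ωB97M-V/def2-TZVP//B3LYP-D3(BJ)/def2-SVP in the gas phase goes with the shorter C8-C7 distance at the transition state; in two further pairs the barrier differs though that distance does not.

Now the charge on C8, the carbon that keeps its oxygen. Charges need a convention of their own: by bond order is meant the Wiberg bond order in the IAO basis, by charge the IAO charge, at B3LYP-D3(BJ)/def2-SVP. For the eight members, in rising order of the charge on C8 at the transition state: the ethoxy member, 0.26 e, and the methoxy member, 0.27 e, about the same; the chloro member, 0.33 e, and the cyclopropyl member, 0.33 e, and the 2-pyridyl member, 0.34 e, and the bromo member, 0.34 e, and the dimethylcarbamoyl member, 0.34 e, and the oxazol-2-yl member, 0.35 e, about the same. Does the charge on C8 go along with the barrier here?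

Among the eight members, in every pair that differs in both, the lower barrier in electronic energy above the reactant at its lowest located minimum at ωB97M-V/def2-TZVP//B3LYP-D3(BJ)/def2-SVP in the gas phase goes with the more positive charge on C8 at the transition state; in ten further pairs the barrier differs though that charge does not.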